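We begin at the reactant end of the path, with both partners whole and every bond still as drawn on the board: `C[N+:9](=[CH2:4])[CH2-:6].CCC[C:5](C)=[CH2:3]>>CCC[C@@:5]1(C)[CH2:6][N:9](C)[CH2:4][CH2:3]1`. The step drawn here, read from left to right, is a 1,3-dipolar cycloaddition of an azomethine ylide to an alkene.

Let us read the left-hand partner atom by atom. N9 carries a methyl group and the formal positive charge. It is double-bonded to the methylene carbon C4 and single-bonded to C6, a methylene carbon with the formal negative charge. So C4, N9 and C6 form a three-atom chain with a methylene carbon at each end. In the right-hand partner, C3 is a terminal methylene carbon double-bonded to C5, and C5 bears a methyl group and a propyl chain.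

Now the drawing tells us which bonds are involved. Two bonds form: C4-C3 joins the methylene end of the alkene to one end of the chain, and C6-C5 joins the substituted alkene carbon to the other end. C4-N9 drops to a single bond, and C3-C5 drops to a single bond. N9-C6 is drawn single on both sides. The formal charges are gone in the drawn product, where C5, C6, N9, C4 and C3 close a five-membered ring. N9 keeps its methyl group, and C5 now has four carbon neighbours.

Two conventions go on the board. What follows is electronic energy at B3LYP-D3(BJ)/def2-SVP in the gas phase, with each barrier counted from the complex of the two partners, wherever nothing else is named. Bond orders are Wiberg bond orders in the IAO basis.

Where on the path does the transition state lie? The transition state lies at 35% of the stretch of the path in which the bonds change. We stay at that spot and look at C4-C3 and C6-C5. 35% into the stretch of the path in which the bonds change, the electronic energy at B3LYP-D3(BJ)/def2-SVP in the gas phase stands at 3.6 kcal/mol above the complex of the two partners; C4-C3 is 2.49 Å long (bond order 0.26), C6-C5 is 2.49 Å long (0.24). Which of the two has come further there? At the transition state, C4-C3 and C6-C5 are about equally far along. Is this transition state early or late? Early or late is judged here by the bond orders: on average the two forming bonds have come 24% of their way at the transition state (early under 40%, late over 60%), which makes it early; the place on the way, in per cent of the stretch, is a second measure. How high is the saddle point? The climb comes out as a 3.6 kcal/mol barrier in electronic energy above the complex of the two partners at B3LYP-D3(BJ)/def2-SVP in the gas phase. Beside it stands a 5.7 kcal/mol barrier in electronic energy above the complex of the two partners at ωB97M-V/def2-TZVP//B3LYP-D3(BJ)/def2-SVP in the gas phase.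

Do C4-C3 and C6-C5 change together or one after the other? Along the path C4-C3 and C6-C5 change together. The path has a single stage. Where is each of them half changed? C4-C3 is half changed at 54% of the stretch of the path in which the bonds change, and C6-C5 is half changed at 55% of that stretch.

Then we go back to the labels C4-C3 and C6-C5 on the product side of the saddle point. 74% into the stretch of the path in which the bonds change, the electronic energy at B3LYP-D3(BJ)/def2-SVP in the gas phase stands at 16.3 kcal/mol below the complex of the two partners; C4-C3 is 1.99 Å long (bond order 0.78), C6-C5 is 2.03 Å long (0.72). At 74% of that stretch the path is not yet at its end: the energy there lies 41.8 kcal/mol above the minimum at the product end of the path. The calculation gives a -58.1 kcal/mol reaction energy in electronic energy between the minima at the two ends of the path at B3LYP-D3(BJ)/def2-SVP in the gas phase.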